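In `c1c[cH:2][n:3][n:1][cH:6]1.CC(C)(C1CC1)[C:9]#[CH:8]>>CC(C)(C1CC1)[c:9]1[cH:2]cc[cH:6][cH:8]1.[N:1]#[N:3]` the bonds to make are C6-C8 and C2-C9, and the bonds to break are C6-N1 and N3-C2. As drawn, from left to right, this step is a Diels-Alder reaction of a triazine or pyridazine with an alkyne in which dinitrogen leaves in the same kinetic step. From the saddle point the path followed at this level leads down to the aromatic ring and dinitrogen and passes the bicyclic adduct's geometry without stopping at a minimum. The molecule `c1c[cH:2][n:3][n:1][cH:6]1` is pyridazine, a ring of six atoms in which N1 and N3 stand next to each other, with C2 bonded to N3 and C6 bonded to N1. C2 and C6 each bear a hydrogen, and the two remaining ring carbons, each with a hydrogen of its own, link C2 to C6. The partner `[CH:8]#[C:9]C(C)(C)C1CC1` is a terminal alkyne. Its end carbon C8 bears a hydrogen, and C9 bears a quaternary carbon that carries two methyl groups and a cyclopropyl ring. The product `CC(C)([c:9]1[cH:2]cc[cH:6][cH:8]1)C1CC1` has a new benzene ring, built from the four carbons of the pyridazine plus C8 and C9. C8-C9, drawn as a triple bond in the alkyne, is a ring bond of that benzene. In it C9 bears the quaternary carbon, and C2, C6 and C8 each bear a hydrogen. N1 and N3 leave as `N#N`, joined by a triple bond. Geometries from B3LYP-D3(BJ)/def2-SVP; on them electronic energies in the gas phase, barriers from the separated molecules. At B3LYP-D3(BJ)/def2-SVP this step's barrier is 28.0 kcal/mol, at B3LYP-D3(BJ)/def2-TZVP 31.1 kcal/mol: a move by +3.1 kcal/mol. In its class the 296 steps computed alike have a median move of +3.5 kcal/mol; eight of ten of those steps lie between +2.7 kcal/mol and +5.0 kcal/mol: this step lies inside that span. On a next step computed alike the B3LYP-D3(BJ)/def2-SVP barrier and the class's median together estimate the barrier that B3LYP-D3(BJ)/def2-TZVP would give, allowance 1.5 kcal/mol: in eight of ten cases or more a counted step stayed within the allowance. The bare distance between this step's two barriers is 3.1 kcal/mol; the class's median added gives a sum of 31.5 kcal/mol, 0.4 kcal/mol away: within the allowance. The 296 steps counted include this step.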